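Before any number is quoted, what do the structures themselves say? In `COc1cccc([C:3](=[CH2:5])/[CH:6]=[CH:9]\[CH3:1])c1` the carbon C3 bears the methoxy-substituted phenyl ring and is doubly bonded to the methylene end C5. C3 is also joined to C6, which is doubly bonded to C9, and C9 carries the methyl carbon C1 with the hydrogen H1. In the product `COc1cccc(/[C:3]([CH3:5])=[CH:6]/[CH:9]=[CH2:1])c1` that hydrogen sits on C5. So H1-C1 breaks and H1-C5 forms, all in the same step. Along the chain, C1-C9 rises to a double bond and C6-C3 rises to a double bond. In turn C9-C6 drops to a single bond, and C3-C5 drops to a single bond. The aryl ring and its methoxy group keep their bonds as drawn.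

How high is the saddle point of this hydrogen shift? A sceptic asks back: high in what energy, counted from where, and by which method? These choices have to be fixed at the outset: barriers are counted from the reactant at its lowest located minimum; unless something else is named they are given in electronic energy, in the gas phase, at ωB97M-V/def2-TZVP//B3LYP-D3(BJ)/def2-SVP.

With that settled, the calculation finds a barrier in electronic energy above the reactant at its lowest located minimum at ωB97M-V/def2-TZVP//B3LYP-D3(BJ)/def2-SVP in the gas phase that comes to 37.1 kcal/mol.

Is the lowest minimum of the reactant the only place to count from? The path from the saddle point ends in a minimum of its own on the reactant side. Counted from that point, the same saddle point shows a barrier in electronic energy above the minimum at the reactant end of the path at ωB97M-V/def2-TZVP//B3LYP-D3(BJ)/def2-SVP in the gas phase that comes to 36.8 kcal/mol.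

What does the number become when the geometries are kept and the method is exchanged? Set side by side, the barrier in electronic energy above the reactant at its lowest located minimum in the gas phase, always with the saddle point and the minima on both sides as optimised at B3LYP-D3(BJ)/def2-SVP, comes to 32.9 kcal/mol at B3LYP-D3(BJ)/def2-SVP, 34.3 kcal/mol at B3LYP-D3(BJ)/6-31G(d), 31.8 kcal/mol at PBE0-D3(BJ)/def2-TZVP, 35.4 kcal/mol at ωB97X-D/def2-SVP and 37.1 kcal/mol at ωB97M-V/def2-TZVP.

How does each method stand against the one that supplied the geometries? Computed on those structures, going from B3LYP-D3(BJ)/def2-SVP to B3LYP-D3(BJ)/6-31G(d)//B3LYP-D3(BJ)/def2-SVP, in electronic energy in the gas phase, raises the barrier, counted from the reactant at its lowest located minimum, by 1.4 kcal/mol. For the next method, going from B3LYP-D3(BJ)/def2-SVP to PBE0-D3(BJ)/def2-TZVP//B3LYP-D3(BJ)/def2-SVP, in electronic energy in the gas phase, lowers the barrier, counted from the reactant at its lowest located minimum, by 1.1 kcal/mol. Finally, going from B3LYP-D3(BJ)/def2-SVP to ωB97X-D/def2-SVP//B3LYP-D3(BJ)/def2-SVP, in electronic energy in the gas phase, raises the barrier, counted from the reactant at its lowest located minimum, by 2.5 kcal/mol.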